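How does the ketene `O=[C:2]=[CH:1]Br` join the aldehyde `[O:8]=[CH:9]CC1CCCC1`, and how high is the climb on the way to `O=C1O[C@H](CC2CCCC2)[C@@H]1Br`?

Let us begin with what the drawings show, since they take us some way by themselves. In the ketene, C1 carries a bromine and a hydrogen, and it is double-bonded to C2, which in turn is double-bonded to the ketene oxygen. In the aldehyde, C9 carries a hydrogen and a cyclopentylmethyl group, and it is double-bonded to O8. Two bonds form, C1-C9 and C2-O8. C1-C2 drops to a single bond, and C9-O8 drops to a single bond too. The product holds a four-membered ring. The groups stay where they were: the bromine on C1, the cyclopentylmethyl group on C9, and the ketene oxygen on C2 as a carbonyl group.

Before we look at any number, it helps to hear what a forecaster made of these structures. The forecaster reasoned that O8 would be the nucleophilic end of the aldehyde and would attack C2 first. It expected C1 to close onto C9 only later, so that C2-O8 would shorten ahead of C1-C9. The forecaster pictured one bond well advanced and the other barely begun at the saddle point. It judged that the transition state would be central, roughly midway in overall geometry. The forecaster assumed a single saddle with no intermediate, and it concluded that the path would run in one stage. The forecaster thought that neither partner would be strongly activated, and it reasoned that the bromine should lower the barrier somewhat.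

Now we can follow the path itself, and two conventions come in here. Barriers are counted from the complex of the two partners; unless something else is named they are given in electronic energy, in the gas phase, at B3LYP-D3(BJ)/def2-SVP. By bond order is meant the Wiberg bond order in the IAO basis.

Begin at the reactant end and read the distances across the two bonds that are to form. At 3% of the stretch of the path in which the bonds change the electronic energy at B3LYP-D3(BJ)/def2-SVP in the gas phase is 12.3 kcal/mol above the complex of the two partners, with C1-C9 at 2.61 Å (bond order 0.04), C2-O8 at 2.22 Å (0.09).

Next, let us go to the top of the climb and ask where it lies. The transition state lies at 26% of the stretch of the path in which the bonds change. The blind forecast that the transition state would be central does not hold: judged by how far the bond changes have come, the transition state is early.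

How high is that top? The calculation finds a barrier in electronic energy above the complex of the two partners at B3LYP-D3(BJ)/def2-SVP in the gas phase that comes to 20.8 kcal/mol. Right beside it stands a barrier in electronic energy above the complex of the two partners at ωB97M-V/def2-TZVP//B3LYP-D3(BJ)/def2-SVP in the gas phase that comes to 22.6 kcal/mol. As for the height, the blind forecast of 24.0 kcal/mol for the barrier in electronic energy above the complex of the two partners at B3LYP-D3(BJ)/def2-SVP in the gas phase was 3.2 kcal/mol too high.

Now go past the saddle toward the product end, and read the same two distances once more, with their bond orders beside them. At 74% of the stretch of the path in which the bonds change the electronic energy at B3LYP-D3(BJ)/def2-SVP in the gas phase is 5.1 kcal/mol below the complex of the two partners, with C1-C9 at 1.65 Å (bond order 0.91), C2-O8 at 1.39 Å (0.96).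

Do the two new bonds change one after the other? C2-O8 is half changed at 30% of the stretch of the path in which the bonds change, and C1-C9 is half changed at 36% of that stretch. The blind forecast that C2-O8 would change before C1-C9 along the path has the numbers leaning its way: they put C2-O8 ahead, though not by enough on every measure for a firm call.

That leaves the shape of the path as a whole. The forecast that the path would run in one stage holds: along the path the bonds change in one stage.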